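Which bonds have to be made and broken in `O=[C:9]1[CH2:1][C@:2](c2ccccc2)(c2ccc(F)cc2)[O:3]1>>O=[C:9]=[CH2:1].Fc1ccc([C:2](c2ccccc2)=[O:3])cc1`? As drawn, from left to right, this step is a [2+2] cycloreversion of a beta-lactone to a ketene and a carbonyl compound.

The bonds to break are the ring bonds C1-C2 and O3-C9, which share no atom. No bond forms between atoms that were apart. The other two ring bonds, C1-C9 and C2-O3, stay in place and are the two that change order.

What does the ring hold at the start? The reactant `O=[C:9]1[CH2:1][C@:2](c2ccccc2)(c2ccc(F)cc2)[O:3]1` is one molecule with a four-membered ring, made up of C9, C1, C2 and O3. C9 is the carbonyl carbon of the ring ester: it carries an exocyclic oxygen and is bonded to O3 and to C1.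

What sits on the other ring atoms? C1 is a methylene group with two hydrogens, placed between C9 and C2. C2 carries a phenyl group and a para-fluorophenyl group and is bonded to C1 and O3. These four different substituents make C2 a stereocentre, drawn with a defined configuration. O3 links C2 to C9 and carries nothing else.

What stands at the end? Two separate molecules. In the ketene `[CH2:1]=[C:9]=O`, C1-C9 rises to a double bond, and C9 keeps its exocyclic oxygen. In the diaryl ketone `[O:3]=[C:2](c1ccccc1)c1ccc(F)cc1`, C2-O3 rises to a double bond, C2 keeps both aryl groups, and the stereocentre at C2 is gone.

The geometries come from B3LYP-D3(BJ)/def2-SVP; the barriers, electronic energies in the gas phase, count from the reactant at its lowest located minimum. +2.5 kcal/mol: by so much this step's barrier moves from M06-2X/def2-TZVP, 48.1 kcal/mol, to ωB97M-V/def2-TZVP, 50.6 kcal/mol. For that change the class's median is +0.7 kcal/mol over 164 steps computed alike; eight of ten lie between +0.1 kcal/mol and +1.6 kcal/mol; this step lies over the upper end of that span. Add the class's median to a barrier at M06-2X/def2-TZVP: in eight of ten or more of these steps the sum lay within 0.9 kcal/mol of the barrier at ωB97M-V/def2-TZVP; on a next step of the class allow for as much. On this step itself 48.1 kcal/mol with the median added gives 48.8 kcal/mol, 1.8 kcal/mol from the 50.6 kcal/mol at ωB97M-V/def2-TZVP: outside that allowance; with nothing added the two barriers lie 2.5 kcal/mol apart; this step is itself among the 164 steps counted.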